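Bonds to make and break, read off `CC(C)C[C@@:4]1(C)[CH:3]=[CH:2][O:8]1>>CC(C)C/[C:4](C)=[CH:3]/[CH:2]=[O:8]`: O8-C4 breaks, and it is the one connection lost outright, while O8-C2, C3-C4 and C2-C3 stay as connections and change their order. As drawn, from left to right, this step is a four-electron ring opening of a 2H-oxete.

Start with the reactant. It is a four-membered ring of O8, C2, C3 and C4. O8 has two single bonds, one to C2 and one to C4. C2 and C3 are joined by the ring's double bond, and each of them carries one hydrogen. All the substitution sits on C4, the saturated ring carbon: it holds a methyl group and an isobutyl group besides O8 and C3. Those four different neighbours make C4 a stereocentre, with a defined configuration as drawn. The isobutyl group is attached through its methylene carbon, and its branching carbon, with two methyl groups on it, is two bonds from C4.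

Now the changes. O8-C4 breaks, and the ring opens. C2-C3 drops to a single bond. C3-C4 rises to a double bond. O8-C2 rises to a double bond. No hydrogen changes its carbon, and the methyl and isobutyl groups stay on C4.

The product is an open-chain aldehyde: C2 is now the carbonyl carbon, and C4 is an alkene carbon with no stereocentre left. The new double bond is drawn with a defined geometry, with C2 trans to the isobutyl methylene and cis to the methyl group.

Geometries from B3LYP-D3(BJ)/def2-SVP; on them electronic energies in the gas phase, barriers from the reactant at its lowest located minimum. This step's barrier is 22.2 kcal/mol at B3LYP-D3(BJ)/def2-SVP and 26.2 kcal/mol at ωB97M-V/def2-TZVP: it moves by +4.0 kcal/mol. Over 206 steps of the class, computed alike, that change has a median of +3.3 kcal/mol; its middle eight tenths run from +2.5 kcal/mol to +4.7 kcal/mol: this step lies inside that span. The barrier at B3LYP-D3(BJ)/def2-SVP with the class's median added came within 1.4 kcal/mol of the barrier at ωB97M-V/def2-TZVP in eight of ten or more of these steps: allow for as much on a next step of the class. Tried on this step: 25.5 kcal/mol expected, 26.2 kcal/mol found at ωB97M-V/def2-TZVP: off by 0.7 kcal/mol, inside the allowance.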